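`C=[C:2](/[N:9]=[CH:5]/C)[C:7](C)(O)[OH:3]>>C[C:7](O)=[O:3].C=[C:2]=[N:9][CH2:5]C`

The reactant is drawn as a chain in which an imine nitrogen sits on a vinyl carbon that also carries a carbon with a methyl group and two hydroxyl groups. The products are drawn as acetic acid and a ketenimine with an ethyl group on nitrogen. C5-H3 forms; O3-H3 and C7-C2 break. The reacting atoms form a ring of six atoms at the transition state.

For the acid and the ketenimine, the product end of the path is one complex in which the product molecules lie side by side.

Reactant end of the path, transition state, product end: in that order, the Wiberg orders (IAO basis, at B3LYP-D3(BJ)/def2-SVP) of the bonds that change: C5-H3 0.00, 0.36, 0.92; O3-H3 0.83, 0.48, 0.01; C7-C2 0.93, 0.34, 0.00; C7-O3 0.95, 1.32, 1.78; C2-N9 1.09, 1.61, 2.07; C5-N9 1.86, 1.32, 0.97.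

C7-C2 joins the carbon bearing the two hydroxyl groups to the vinyl carbon, and C5-H3 is the new bond from the imine carbon to the hydroxyl hydrogen. In the calculation, among the bonds that form or break the one furthest along at the transition state is C7-C2, which breaks, at 63% of its change in bond order; the one least far along is C5-H3, which forms, at 39%.

C5-H3 and O3-H3 make up 51% and 48% of the stretching of the three forming and breaking bonds in the transition state's imaginary mode (1513i cm-1): the largest shares.

Again reactant end, transition state, product end of the path: the named atoms' IAO charges, at B3LYP-D3(BJ)/def2-SVP, in e: H3 0.34, 0.27, 0.16; O3 -0.55, -0.45, -0.46; C7 0.42, 0.46, 0.54; C2 0.07, 0.07, 0.20; N9 -0.27, -0.18, -0.24; C5 0.07, -0.12, -0.12.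

C5 is the imine carbon, with a methyl group on one side and N9 on the other; it ends as the methylene carbon of the ethyl group. The computed charges show that on the way to the transition state C5 has become more negative by 0.19 e: the largest such shift among the named atoms.

Signs left aside, there is less charge on the named atoms at the transition state than at the reactant end of the path or at the product end.

Added up over the changing bonds that end at one atom, the Wiberg orders at the reactant end of the path, at the transition state and at the product end come to: C5 (C5-H3 and C5-N9): 1.86, 1.68, 1.89, lowest at the transition state.

For this step of the hydroxyl hydrogen H3, the calculation finds a 55.0 kcal/mol barrier in electronic energy above the minimum at the reactant end of the path at ωB97M-V/def2-TZVP//B3LYP-D3(BJ)/def2-SVP in the gas phase.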